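`Fc1ccc([N:3]=[N+:9]=[N-:4])cc1.C[C:6]#[CH:5]>>C[c:6]1[n:3](-c2ccc(F)cc2)[n:9][n:4][cH:5]1`

`Fc1ccc([N:3]=[N+:9]=[N-:4])cc1.CCO[C:6]#[CH:5]>>CCO[c:6]1[n:3](-c2ccc(F)cc2)[n:9][n:4][cH:5]1`

One class holds both reactions shown: taken from left to right as drawn, either one is a 1,3-dipolar cycloaddition of an azide to an alkyne.

The single change between the two structures is the group on C6: a methyl group in the methyl member, and an ethoxy group, bound through its oxygen, in the ethoxy member. On the left-hand side of each reaction stand two molecules. One is para-fluorophenyl azide in both members, with a chain of three nitrogens in which N3 carries the aryl ring, N9 the formal positive charge and N4 the formal negative charge. The other is a terminal alkyne with the triple bond C6-C5, where C5 carries hydrogen and C6 carries the varied group: propyne in the methyl member, ethoxyethyne in the ethoxy member. On the right-hand side of each reaction stands one molecule, a five-membered ring of N3, N9, N4, C5 and C6 with neither formal charge. Two bonds are new on that side, N3-C6 and N4-C5, and these close the ring. No pair of atoms bonded on the left-hand side is parted on the right-hand side: what is gone are the triple bond C6-C5 and the double bonds N3-N9 and N9-N4, whose atoms are joined by ring bonds. The varied group sits directly on C6, an atom whose bonds change: on an alkyne carbon on the left-hand side, and on a ring carbon next to the aryl-bearing N3 on the right-hand side.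

Reactants and products keep the structures optimised at B3LYP-D3(BJ)/def2-SVP, at whichever level their energy is computed; reaction energies are ranked with their signs, the more negative being the lower, and not ranked at 1.0 kcal/mol or less apart; right-hand side less left-hand side, taken between the separate, relaxed molecules of the two sides: that is either member's reaction energy; the four reaction energies are electronic energies, computed for the gas phase.

For the reaction energy at M06-2X/def2-TZVP the calculation returns -67.1 kcal/mol for the methyl member and -73.7 kcal/mol for the ethoxy member: the ethoxy member is lower in reaction energy by 6.6 kcal/mol.

Taken at ωB97M-V/def2-TZVP, the reaction energy is -70.7 kcal/mol in the methyl member's case and -78.1 kcal/mol in the ethoxy member's; the two differ by 7.4 kcal/mol, with the ethoxy member the lower.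

Run the ethoxy member's reaction forwards and the methyl member's backwards, on paper: the energy of that exchange is the ethoxy member's reaction energy less the methyl member's.

Putting ωB97M-V/def2-TZVP in place of M06-2X/def2-TZVP shifts the methyl member's reaction energy by -3.6 kcal/mol and the ethoxy member's by -4.4 kcal/mol; the difference between the two changes by 0.8 kcal/mol, from -6.6 kcal/mol to -7.4 kcal/mol.

From 504 reactions of this class 697 pairs were formed and counted: the median shift of a reaction energy is 3.5 kcal/mol in size, the median change of a difference 0.2 kcal/mol; eight in ten differences change by 0.4 kcal/mol or less; 469 pairs can be ranked at M06-2X/def2-TZVP, and at ωB97M-V/def2-TZVP the ranking is unchanged in 432, reversed in none and lost, as too close, in 37; this pair is one of the pairs counted for the class.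

On a further pair from this class, take the difference at ωB97M-V/def2-TZVP to be its value at M06-2X/def2-TZVP: within 0.4 kcal/mol of that value eight times out of ten; of the 469 ranked pairs the ranking survives in 432; for a single reaction energy the median shift is 3.5 kcal/mol: at least twice a difference's 0.2 kcal/mol; whether either level is right in itself, these counts do not say.

The rule, applied to this pair, misses by 0.8 kcal/mol, outside the 0.4 kcal/mol allowed; at M06-2X/def2-TZVP as at ωB97M-V/def2-TZVP, the lower reaction energy belongs to the ethoxy member.

How often such an estimate holds was counted on some computed cases of the class; for further cases it may hold less often.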